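On the left side of `C/[CH:8]=[C:1](/N)[N:9](C)[C:7](=O)O>>C[CH:8]([C:7](=O)O)/[C:1](N)=[N:9]/C`, C8 carries a methyl group and one hydrogen, and C1 carries an amino group. N9 carries a methyl group, and C7, attached to N9, is the carbon of a carboxyl group, with one doubly bonded oxygen and one hydroxyl group. This step joins a class of its own kind. Steps of two public data sets, computed anew, with the same pattern of forming, breaking and order-changing bonds between the same elements make up its class.

What is the reactant as a whole? It is an open chain with no ring, and the reacting atoms lie along it in the order C8, C1, N9, C7. C1 and C8 are joined by a double bond. C1 also bears two nitrogens, the amino nitrogen and N9. N9 has three carbon neighbours: C1, C7 and its methyl carbon.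

Which bonds change? The carboxyl carbon C7 changes partner at the far end of this chain. N9-C7 breaks and C7-C8 forms, so one bond breaks and one bond forms. N9-C1 rises to a double bond. C1-C8 drops to a single bond. At the saddle point C7, C8, C1 and N9 form a ring of four atoms.

What stays untouched? The bonds from C7 to its two oxygens remain as drawn, no hydrogen changes its atom, and the amino group and both methyl groups keep their places.

What is new in the product `C/[N:9]=[C:1](\N)[CH:8](C)[C:7](=O)O`? C8 now bears the carboxyl group beside its methyl group and its hydrogen, and it has four single bonds. N9 bears its methyl group and its double bond to C1, and it has lost all connection to C7.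

Electronic energies in the gas phase, barriers from the minimum at the reactant end of the path; both levels on geometries from B3LYP-D3(BJ)/def2-SVP.

At B3LYP/def2-SVP this step's barrier is 47.0 kcal/mol, at B3LYP-D3(BJ)/def2-SVP 47.3 kcal/mol: a move by +0.3 kcal/mol. Over 196 steps of the class, computed alike, that change has a median of -0.1 kcal/mol; its middle eight tenths run from -1.3 kcal/mol to +0.7 kcal/mol: this step lies inside that span. Between B3LYP/def2-SVP and B3LYP-D3(BJ)/def2-SVP the class's median move is small, -0.1 kcal/mol: on a next step of this class computed alike it is the allowance that counts: 1.2 kcal/mol around the barrier at B3LYP/def2-SVP with the median added, as in eight of ten or more of these steps. For this step the sum is 46.9 kcal/mol and the barrier at B3LYP-D3(BJ)/def2-SVP 47.3 kcal/mol: 0.4 kcal/mol apart, within the allowance; with nothing added the two barriers lie 0.3 kcal/mol apart; this step is itself among the 196 steps counted.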